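Which bonds have to be made and broken in this step, `CO[C:9]1=[CH:6][C@@H:2]2[O:5][C:1](=O)[C@H:4]1[C:11](C(F)(F)F)=[C:10]2C>>CO[c:9]1[cH:6][cH:2][c:10](C)[c:11](C(F)(F)F)[cH:4]1.O=[C:1]=[O:5]`? As drawn, from left to right, this step is a retro-Diels-Alder loss of carbon dioxide from the bicyclic adduct of a 2-pyrone and an alkyne. What breaks? You can read two bonds straight off the labels, C4-C1 and C2-O5. What is new? No pair of atoms gains a bond it lacks on the left. Now look at the reacting atoms on the left side, where you have a single molecule, `CO[C:9]1=[CH:6][C@@H:2]2[O:5][C:1](=O)[C@H:4]1[C:11](C(F)(F)F)=[C:10]2C`. C4 and C2 are its two bridgeheads, and each bears one hydrogen. C4 is joined to C1, C9 and C11, while C2 is joined to O5, C6 and C10. What links the two bridgeheads? Three bridges do: an ester bridge through C1 and O5, with a carbonyl oxygen on C1; an alkene bridge of C6 and C9, with a methoxy group on C9; and an alkene bridge of C10 and C11, with a methyl group on C10 and a trifluoromethyl group on C11. What stands on the right side? You have two molecules. One is carbon dioxide, `O=[C:1]=[O:5]`, whose carbon is C1 and whose oxygens are O5 and the former carbonyl oxygen; here O5-C1 rises to a double bond. The other, `CO[c:9]1[cH:6][cH:2][c:10](C)[c:11](C(F)(F)F)[cH:4]1`, is a benzene ring built from the two bridgeheads and the carbons of the two alkene bridges. In that ring, C4-C9, C4-C11, C6-C2 and C2-C10 gain double-bond character, and C9-C6 and C11-C10, drawn double on the left, are ring bonds of the benzene. Both levels are run on one set of geometries, from B3LYP-D3(BJ)/def2-SVP; each reaction energy is taken between the separate, relaxed molecules of the two sides; the comparison is of electronic energies in the gas phase. For this step the calculation gives a reaction energy of -49.1 kcal/mol at B3LYP/def2-SVP and of -43.7 kcal/mol at B3LYP-D3(BJ)/def2-SVP, a shift of +5.4 kcal/mol. Over 367 counted steps of this class, the same change of level shifts the reaction energy by +5.7 kcal/mol in the median, by +5.4 kcal/mol to +6.4 kcal/mol in eight of ten; this step is among those counted and lies at the lower end of that span. Given a further step of the class, add 5.7 kcal/mol to the value at B3LYP/def2-SVP, and the result estimates its reaction energy at B3LYP-D3(BJ)/def2-SVP, with a margin of 0.7 kcal/mol, that span's farthest reach from its median; what the margin covers is the shift's spread among the counted steps, not the error of either level. For this step the rule yields -49.1 kcal/mol plus 5.7 kcal/mol, that is -43.4 kcal/mol; the value computed at B3LYP-D3(BJ)/def2-SVP is -43.7 kcal/mol, a gap of 0.3 kcal/mol, inside the margin.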